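What does one exchanged group do to the barrier of a ring-forming addition? The methoxymethyl member is drawn as `CO[c:1]1[cH:8][cH:4]o[cH:6]1.COCC[CH:2]=[O:7]>>COCC[C@H:2]1[C@@H:6]2O[C@@H:4]([CH:8]=[C:1]2OC)[O:7]1`, and the fluoro member as `CO[c:1]1[cH:8][cH:4]o[cH:6]1.FC[CH:2]=[O:7]>>CO[C:1]1=[CH:8][C@@H:4]2O[C@H:6]1[C@H:2](CF)[O:7]2`. Both start from the same five-membered ring with its methoxy group on C1, and each meets an aldehyde through C2 and O7. Two bonds form: C6-C2 and C4-O7. In the same step C2-O7 drops to a single bond and C1-C8 rises to a double bond. The exchanged group is attached to neither C2 nor O7. It stands on the carbon next to C2, an atom that gains a bond, and the two aldehydes differ in that group alone.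

A sceptic wants several things settled here. How high is each barrier? How far has each new bond come at the top? Does anything change at C2 itself? Where does the step end?

The energy comes before everything else. Here the level is ωB97M-V/def2-TZVP//B3LYP-D3(BJ)/def2-SVP in the gas phase, energies are told in electronic energy and a barrier is measured from the separated molecules, save where something else is named. For the exchange of groups, going from the fluoro member to the methoxymethyl member raises the barrier in electronic energy above the separated molecules at ωB97M-V/def2-TZVP//B3LYP-D3(BJ)/def2-SVP in the gas phase by 4.6 kcal/mol, from 15.9 kcal/mol to 20.5 kcal/mol.

A barrier alone leaves the saddle point unseen, and two structures must be examined next. Bond orders are Wiberg bond orders in the IAO basis and charges are IAO charges, at B3LYP-D3(BJ)/def2-SVP. The exchanged group stands next to C2. The bond to ask about is then C6-C2, with C4-O7 as its counterpart. Which of the two has moved further in each member? C6-C2 is further along than C4-O7 at the transition state of the methoxymethyl member, and at the transition state of the fluoro member, C4-O7 is less advanced than C6-C2.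

How do the members compare in those shares of change, and on the other reacting atoms? The two members are about the same in the share of its change in bond order that C6-C2 has made, the share of its change in bond order that C4-O7 has made, the charge on C6, the charge on C4 and the charge on O7, all at the transition state.

C2 is the atom beside the exchanged group, so what charge does it carry? The charge on C2 at the transition state of the methoxymethyl member, 0.15 e, is more positive than that at the transition state of the fluoro member, 0.12 e.

Where along the path does each saddle point stand? The transition state is central in both members.

And where does each step end? The reaction energy in electronic energy between the separate, relaxed molecules of the two sides at ωB97M-V/def2-TZVP//B3LYP-D3(BJ)/def2-SVP in the gas phase for the methoxymethyl member, -4.4 kcal/mol, is higher than that for the fluoro member, -6.9 kcal/mol.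

What do the same two barriers look like at the level used for the geometries? The barrier in electronic energy above the separated molecules at B3LYP-D3(BJ)/def2-SVP in the gas phase for the fluoro member, 12.6 kcal/mol, is lower than that for the methoxymethyl member, 17.7 kcal/mol.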